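`[H]/N=[C-:4]/[N+:6](=[N:1]\C)[C:8](/C)=N/[H]`

Let us start with the bonds. C4-C8 forms and C8-N6 breaks, and both events belong to the same step. Here is the reactant on the board, with its labels: `[H]/N=[C-:4]/[N+:6](=[N:1]\C)[C:8](/C)=N/[H]`. C4 carries the formal negative charge and N6, its direct neighbour, the formal positive one. C8, the carbon of the imine group that bears a methyl, hangs on N6. So the carbon group on N6 moves over to the adjacent atom C4, and we arrive at `[H]/N=[C:4](\[C:8](C)=N\[H])/[N:6]=[N:1]\C`, where the formal charges are gone. At the saddle point the reacting atoms C4, N6 and C8 form a ring of three atoms.

What do we want to know? How high is the climb to that saddle point? And how much does the answer move when we keep the optimised structures and change only the level at which their energies are evaluated? Before any energy goes on the board we fix our convention: the level is B3LYP-D3(BJ)/def2-SVP in the gas phase and the energies are given in electronic energy, unless something else is named; a barrier is counted from the minimum at the reactant end of the path.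

We begin with the level of the geometries themselves, where the calculation gives a 29.9 kcal/mol barrier in electronic energy above the minimum at the reactant end of the path at B3LYP-D3(BJ)/def2-SVP in the gas phase. Then we go through the others by name. For the next level we write down a 30.0 kcal/mol barrier in electronic energy above the minimum at the reactant end of the path at B3LYP/def2-SVP//B3LYP-D3(BJ)/def2-SVP in the gas phase. After that the calculation gives a 28.3 kcal/mol barrier in electronic energy above the minimum at the reactant end of the path at M06-2X/def2-TZVP//B3LYP-D3(BJ)/def2-SVP in the gas phase. The final entry in this column is a 29.1 kcal/mol barrier in electronic energy above the minimum at the reactant end of the path at ωB97M-V/def2-TZVP//B3LYP-D3(BJ)/def2-SVP in the gas phase.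

Now the other end of the path, which gets a column of its own. How much energy separates the two minima? The calculation gives a -32.2 kcal/mol reaction energy in electronic energy between the minima at the two ends of the path at B3LYP-D3(BJ)/def2-SVP in the gas phase. Beside it we put a -31.9 kcal/mol reaction energy in electronic energy between the minima at the two ends of the path at B3LYP/def2-SVP//B3LYP-D3(BJ)/def2-SVP in the gas phase. Next comes a -37.4 kcal/mol reaction energy in electronic energy between the minima at the two ends of the path at M06-2X/def2-TZVP//B3LYP-D3(BJ)/def2-SVP in the gas phase. The column closes with a -39.0 kcal/mol reaction energy in electronic energy between the minima at the two ends of the path at ωB97M-V/def2-TZVP//B3LYP-D3(BJ)/def2-SVP in the gas phase.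

We return to the barrier and take the shifts in the same order of levels. Set against B3LYP-D3(BJ)/def2-SVP, B3LYP/def2-SVP//B3LYP-D3(BJ)/def2-SVP moves the barrier, counted from the minimum at the reactant end of the path, by 0.1 kcal/mol, which counts as about the same, both in electronic energy in the gas phase. Set against B3LYP-D3(BJ)/def2-SVP, M06-2X/def2-TZVP//B3LYP-D3(BJ)/def2-SVP lowers the barrier, counted from the minimum at the reactant end of the path, by 1.7 kcal/mol, both in electronic energy in the gas phase. Set against B3LYP-D3(BJ)/def2-SVP, ωB97M-V/def2-TZVP//B3LYP-D3(BJ)/def2-SVP moves the barrier, counted from the minimum at the reactant end of the path, by 0.9 kcal/mol, which counts as about the same, both in electronic energy in the gas phase.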